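On seeing this step the forecaster thought of the tether joining its two halves: `COC(=O)O[C:6](/[CH:7]=[CH:5]/COC[CH:2]=[CH2:9])=[CH2:4]>>COC(=O)O[C:6]1=[CH:7][C@@H:5]2COC[C@H:2]2[CH2:9][CH2:4]1`.

As drawn, from left to right, this step is an intramolecular Diels-Alder reaction.

What do the structures show? The chain holds a double bond between C4 and C6 and another between C7 and C5, and C6 carries the oxygen of the carbonate group. At the far end of the chain, C2 and C9 form a terminal alkene. C5 reaches C2 through two methylene groups and an ether oxygen. C5-C2 forms, and C4-C9 forms. C7-C6 rises to a double bond, while C5-C7, C6-C4 and C2-C9 each drop to a single bond. The product holds a six-membered carbon ring fused to a five-membered ring that contains the ether oxygen, and the carbonate group stays on the ring alkene.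

How long should the two new bonds be at the transition state? The forecaster expected C5-C2 to be the shorter of the two, since the tether should force that pair close together. C4-C9 should be the longer one, connecting the two free ends.

How high should the barrier be? The forecaster argued that the alkene had no activating group to offer, and that the diene would give no strong electronic push. The tether should remove much of the ordering cost, and the forecaster thought that closing the five-membered ring would be geometrically easy. The forecaster judged the barrier by weighing these thoughts against each other.

Where on the path should the transition state sit? The forecaster pictured it roughly midway between reactant and product.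

Now the climb itself. Unless the sentence names something else, read every energy as enthalpy at ωB97M-V/def2-TZVP on geometries from B3LYP-D3(BJ)/def2-SVP in the gas phase and every barrier as measured from the reactant at its lowest located minimum. On the geometries optimised at B3LYP-D3(BJ)/def2-SVP, the saddle point's and those of the minima on both sides, the barrier in enthalpy above the reactant at its lowest located minimum in the gas phase comes to 21.0 kcal/mol at B3LYP-D3(BJ)/def2-SVP, 24.8 kcal/mol at B3LYP/6-31G(d), 22.8 kcal/mol at B3LYP-D3(BJ)/def2-TZVP, 24.0 kcal/mol at M06-2X/6-311+G(d,p) and 25.4 kcal/mol at ωB97M-V/def2-TZVP. The blind forecast of 26.0 kcal/mol for the barrier in enthalpy above the reactant at its lowest located minimum at ωB97M-V/def2-TZVP//B3LYP-D3(BJ)/def2-SVP in the gas phase turned out 0.6 kcal/mol too high, which counts as a hit.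

What does a surrounding medium do to that barrier? The barrier, counted from the reactant at its lowest located minimum, moves by 0.5 kcal/mol on the way from the gas phase into the SMD (solvation model based on density) continuum model of acetonitrile, at B3LYP-D3(BJ)/def2-SVP, in electronic energy: the two values count as about the same. Likewise, the barrier, counted from the reactant at its lowest located minimum, moves by 0.3 kcal/mol on the way from the gas phase into the SMD (solvation model based on density) continuum model of toluene, at B3LYP-D3(BJ)/def2-SVP, in electronic energy: the two values count as about the same.

Where does the path end in energy? The step as a whole carries a reaction energy that comes to -35.0 kcal/mol between the reactant and the product, each at its lowest located minimum, in enthalpy at ωB97M-V/def2-TZVP//B3LYP-D3(BJ)/def2-SVP in the gas phase.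

What does the saddle point look like? It is trans: at the reacting carbon-carbon bond where the two rings meet, the two atoms on its carbons that lie in neither ring are on opposite sides of that bond.

And the forming bonds? On the tether side, the optimised structure has C5-C2 at 2.18 Å at the transition state. The forecast of 2.17 Å for C5-C2 turned out 0.01 Å too short, which counts as a hit. Then the path ends with C5-C2 at 1.53 Å at the product end of the path. Between the two free ends, the saddle point has C4-C9 at 2.31 Å at the transition state. The forecast of 2.35 Å for C4-C9 turned out 0.04 Å too long, which counts as a hit. Here the path ends with C4-C9 at 1.54 Å at the product end of the path. Set side by side, C4-C9 at the transition state, 2.31 Å, is longer than C5-C2, 2.18 Å.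

What do the four carbons at the forming bonds carry? Bond orders are Wiberg bond orders in the IAO basis and charges are IAO charges, at B3LYP-D3(BJ)/def2-SVP. At its end of the diene, C4 holds -0.32 e on C4 at the reactant end of the path and -0.29 e on C4 at the transition state. Its alkene partner C9 holds -0.29 e on C9 at the reactant end of the path and -0.28 e on C9 at the transition state. At the tethered end, C5 holds -0.12 e on C5 at the reactant end of the path and -0.11 e on C5 at the transition state. Its partner C2 holds -0.14 e on C2 at the reactant end of the path and -0.13 e on C2 at the transition state.

How far has the saddle point come along the path? Along the path the bonds change in one stage. For the new bonds, the bond order of C5-C2 at the transition state, 0.34, and that of C4-C9, 0.35, are about the same. The diene framework shows a C7-C6 bond order of 1.34 at the transition state and a C5-C7 bond order of 1.48. Its terminal bond comes with a C6-C4 bond order of 1.50, and the alkene comes with a C2-C9 bond order of 1.53. The two forming bonds have made 35% of their change in bond order on average, and C4-C9 and C5-C2 are about equally far along at the transition state. The blind forecast that the transition state would be central does not hold: this is an early transition state.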